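Take the two partners as drawn, and look at what sits on the atoms that will react. In `CC(=O)[C:4]#[N+:5][O-:9]` you find an acetyl group on C4. That C4 is joined by a triple bond to N5, N5 carries a formal positive charge, and next to it stands O9 with a formal negative charge. In `CS(=O)(=O)/[N:7]=[CH:3]/C` you find a methyl group and a hydrogen on C3, which is joined by a double bond to N7, and N7 carries a methanesulfonyl group. So one partner offers the chain C4, N5, O9, and the other offers the pair C3, N7. Here is the whole step, written out: `CC(=O)[C:4]#[N+:5][O-:9].CS(=O)(=O)/[N:7]=[CH:3]/C>>CC(=O)[C:4]1=[N:5][O:9][C@@H:3](C)[N:7]1S(C)(=O)=O`. The step drawn here, read from left to right, is a 1,3-dipolar cycloaddition of a nitrile oxide to an imine.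

Now read the right-hand side with me. Two bonds form: C4-N7 and O9-C3. The product holds a ring of five atoms, C4, N5, O9, C3 and N7, and the formal charges of the left-hand side are gone. You see C4-N5 drawn as a triple bond on the left and as a double bond on the right, and N7-C3 drops to a single bond. The acetyl group stays on C4, the methanesulfonyl group stays on N7, and the methyl group stays on C3.

The drawing tells you which bonds change. It leaves open how high the climb is, where the transition state lies, and in what order the new bonds appear. To follow the path you need two conventions. Unless something else is named, an energy here is an electronic energy at B3LYP-D3(BJ)/def2-SVP in the gas phase and a barrier is counted from the complex of the two partners. Bond orders are Wiberg bond orders in the IAO basis and charges are IAO charges.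

Keep your eye on the pair C4 and N7 and on the pair O9 and C3. 25% into the stretch of the path in which the bonds change, the electronic energy at B3LYP-D3(BJ)/def2-SVP in the gas phase stands at 14.2 kcal/mol above the complex of the two partners; C4-N7 is 2.11 Å long (bond order 0.24), O9-C3 is 2.50 Å long (0.13).

How high is the climb, then? The calculation gives a barrier that comes to 14.4 kcal/mol above the complex of the two partners, in electronic energy at B3LYP-D3(BJ)/def2-SVP in the gas phase. Right beside it stands a barrier that comes to 17.3 kcal/mol above the complex of the two partners, in electronic energy at ωB97M-V/def2-TZVP//B3LYP-D3(BJ)/def2-SVP in the gas phase.

Where does the transition state lie? 29% of the stretch of the path in which the bonds change lies before the transition state. The two forming bonds have made 24% of their change in bond order at the transition state, on average: by that measure (under 40% early, over 60% late) it is early; where it lies on the way, in per cent of the stretch, is another measure.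

Do C4-N7 and O9-C3 change together, or one after the other? Along the path C4-N7 changes before O9-C3. C4-N7 has made half of its change by 41% of the stretch of the path in which the bonds change, and O9-C3 has made half of its change by 69% of that stretch. Along the path the bonds change in one stage.

Look once more at C4-N7 and O9-C3. 98% into the stretch of the path in which the bonds change, the electronic energy at B3LYP-D3(BJ)/def2-SVP in the gas phase stands at 26.8 kcal/mol below the complex of the two partners; C4-N7 is 1.44 Å long (bond order 1.02), O9-C3 is 1.57 Å long (0.81). The point at 98% of that stretch is not the path's end: its energy stands 3.9 kcal/mol above the minimum at the product end of the path. The step comes with a -30.7 kcal/mol reaction energy between the minima at the two ends of the path, in electronic energy at B3LYP-D3(BJ)/def2-SVP in the gas phase.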